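Which groups sit on or next to the reacting atoms can be read off the step as drawn: `C[C:1]1=[CH:7][C@@H:5]2[C:11](=O)[O:10][C@H:3]1[CH:8]=[C:6]2c1ccc([N+](=O)[O-])cc1>>C[c:1]1[cH:7][cH:5][c:6](-c2ccc([N+](=O)[O-])cc2)[cH:8][cH:3]1.O=[C:11]=[O:10]`. The reacting atoms are C5, C11, O10 and C3. C5 carries one hydrogen and is bonded to C6, and C6 bears the para-nitrophenyl group, a phenyl ring with a nitro group opposite its link. C3 also carries one hydrogen and is bonded to C1, and C1 bears the methyl group. C11 carries a carbonyl oxygen, and O10 has two bonds, one to C11 and one to C3.

How are these atoms held in the reactant? C1, C7, C5, C6, C8 and C3 make up a six-membered ring with two double bonds, C7-C1 and C6-C8. C7 and C8 carry one hydrogen each. C5 and C3 stand opposite each other in this ring, and they are the two ring carbons with four single bonds. An ester bridge of two atoms, C11 and O10, spans them, and this bridge makes the reactant bicyclic.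

What comes out on the other side? One product is `C[c:1]1[cH:7][cH:5][c:6](-c2ccc([N+](=O)[O-])cc2)[cH:8][cH:3]1`, a benzene ring with the methyl group on C1 and the para-nitrophenyl group on C6, opposite each other. The other is carbon dioxide, `O=[C:11]=[O:10]`, made of C11, O10 and the carbonyl oxygen.

As drawn, from left to right, this step is a retro-Diels-Alder loss of carbon dioxide from the bicyclic adduct of a 2-pyrone and an alkyne.

Which bonds change on the way? Two bonds break: C5-C11, between carbon and carbon, and C3-O10, between carbon and oxygen. O10-C11 rises to a double bond as the bridge leaves. In the ring, C5-C7, C5-C6, C1-C3 and C3-C8 gain double-bond character, and C7-C1 and C6-C8, drawn double in the reactant, become bonds of the benzene ring.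

What stays in place? The hydrogens on C5, C3, C7 and C8 remain on their carbons, and the methyl group and the para-nitrophenyl group remain on C1 and C6.

Energies are electronic, at B3LYP-D3(BJ)/def2-SVP in the gas phase, counted from the minimum at the reactant end of the path; how far a bond has come means the share made of its change in Wiberg bond order between the path's two ends. The step has a barrier of 14.1 kcal/mol and a reaction energy of -51.2 kcal/mol. At the saddle point C5-C11 measures 1.72 Å (bond order 0.68) and C3-O10 measures 1.94 Å (bond order 0.45).

At the saddle point the two breaking bonds have come 38% of their way on the mean; its class, 372 steps computed alike, has a median of 39%, with eight of ten from 36% to 41%: this step lies inside that span. Halved at the median of their reaction energies, -53.4 kcal/mol, these steps show a median of 39% at the saddle points of the more downhill half and of 39% in the other half: within a point of each other: in this class the two halves do not part; this step is of the less downhill half. Its class beside two others computed alike, in the order of their median reaction energies; each gives that median and the median of how far the bonds have come at the saddle points: this step's class, 372 steps: -53.4 kcal/mol, 39%; a propargyl Claisen-type [3,3]-sigmatropic rearrangement to an allene, 206 steps: -23.6 kcal/mol, 39%; a [1,7]-sigmatropic hydrogen shift, 381 steps: -0.7 kcal/mol, 50%.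

In 0 of every 100 steps of this step's class the bond that stands in C5-C11's place is further along at the saddle point than the one in C3-O10's, in 83 the other way round; in 17 the two are level or no call can be made; in this step C3-O10 is the further along. In this step's class the bonds have come within 3 points of the class's median in eight of ten or more of the steps: so much to allow for on a next step of the class.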